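The bond that has to be made in `CS[C:9]([O:4][CH2:6][C:2](c1ccccc1)=[CH2:5])=[S:1]>>CS[C:9](=[O:4])[S:1][CH2:5][C:2](c1ccccc1)=[CH2:6]` is S1-C5, which forms between the sulfur and the terminal carbon. The bond that has to go is O4-C6, which breaks. The reactant is a thiocarbonyl compound with an allylic side chain. Its carbon C9 holds three groups: S1 through a double bond, a methylthio group, and O4 through a single bond. O4 links C9 to the methylene carbon C6. C6 is attached to C2, the middle carbon of the allyl unit, and C2 carries a phenyl ring and a double bond to the terminal methylene carbon C5. Read along the connections, S1, C9, O4, C6, C2 and C5 make a chain of six atoms with S1 and C5 at its ends; at the saddle point the reacting atoms form a ring of six atoms, in the boat form. The product is a carbonyl compound with two sulfur substituents on C9. C9-O4 rises to a double bond and S1-C9 drops to a single bond, so that O4 is now a carbonyl oxygen. C6-C2 rises to a double bond and C2-C5 drops to a single bond, which leaves C6 as the new terminal methylene and C5 as a methylene on S1.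

The numbers of 31 reactions of our own computing, each, as drawn, a [3,3] rearrangement of an O-allylic thiono compound to the S-allylic thiolo compound, drawn as one step, stand together on a card (a summary in numbers, counted over reactions of one class) of this reaction's class; they all start from an O-allylic S-methyl xanthate, N,N-dimethylthionocarbamate, O-methyl thionocarbonate or thionoacetate whose allyl part bears one group, an aromatic ring, on the middle carbon, an O-allyl S-aryl xanthate, or an O-allyl thionoester with an aromatic ring on the thiocarbonyl carbon; of each the card counts the path that passes through a boat-shaped saddle point. A barrier counts from the minimum at the reactant end of the path; all energies are electronic, at ωB97M-V/def2-TZVP//B3LYP-D3(BJ)/def2-SVP in the gas phase. 29.6 kcal/mol is the card's median barrier, and 27.4 kcal/mol to 32.3 kcal/mol holds eight of ten of its barriers. Estimating each member by the median of all the others gives a mean absolute error of 1.4 kcal/mol, and 61% of the members come out within two kcal/mol. For this reaction the estimate, the median of the other members, is 29.5 kcal/mol. This reaction's barrier from the calculation itself is 29.8 kcal/mol. Of the card's barriers eight in ten fill a range, and this one lies inside it. At 0.3 kcal/mol too low, the estimate's miss is smaller than the card's mean error of 1.4 kcal/mol. At the saddle point, for S1-C5 eight of ten of the card's reactions have 2.49 Å to 2.61 Å, the card estimates 2.54 Å, and the calculation gives 2.57 Å; for O4-C6 eight of ten of the card's reactions have 1.84 Å to 1.91 Å, the card estimates 1.89 Å, and the calculation gives 1.89 Å.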